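`O=[C:4]1[CH:6]=[CH:9][C@H:5]1c1ccco1`

Start with the groups on the reacting atoms, and you will find a furan ring on C5, joined through the carbon next to its own oxygen, and a carbonyl oxygen on C4: `O=[C:4]1[CH:6]=[CH:9][C@H:5]1c1ccco1>>O=[C:4]=[CH:6]/[CH:9]=[CH:5]\c1ccco1`. The step drawn here, read from left to right, is an electrocyclic ring opening of a cyclobutenone to a vinylketene. What is the molecule on the left? It is a ketone built on a four-membered carbon ring, and that ring carries one carbon-carbon double bond. Follow the labels and the ring runs from C4 through C6, C9 and C5 back to C4. The double bond lies between C6 and C9, and C5 is a stereocentre with one hydrogen on it. What is the molecule on the right? It is an open chain with a ketene end, in which C4 is doubly bonded to its oxygen and to C6. At the far end of the chain, the furan ring hangs on C5. Which bond is gone? C4-C5 breaks, and this is the ring bond that joined the carbonyl carbon to the carbon bearing the furan ring. Which bonds are new? No two atoms that stood apart on the left are joined on the right. Instead, C4-C6 rises to a double bond, C9-C5 rises to a double bond, and C6-C9 drops to a single bond. The stereocentre at C5 is gone on the right, and the drawing places C6 and the furan ring cis across C9-C5.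

The level is B3LYP-D3(BJ)/def2-SVP in the gas phase, for geometries and harmonic frequencies too; throughout this class one molecule becomes another; the two reaction energies told here are taken between the minima at the two ends of the path, as the product side's energy less the reactant side's. This step's reaction energy: -12.6 kcal/mol in electronic energy, -13.1 kcal/mol with zero-point energy; the correction is -0.5 kcal/mol. Zero-point energy is what vibrations hold even at absolute zero; the number of molecules stays the same, so no free motion is traded for vibration: the correction comes from vibrations that have grown stiffer or softer. Leaving the class aside and counting all 550 computed steps in which one molecule becomes another, none larger than 23 non-hydrogen atoms, the median of the corrections is +0.3 kcal/mol and four in five fall between -1.0 kcal/mol and +2.1 kcal/mol; for a step whose class is not counted, that gives: the electronic reaction energy as it stands, margin 1.8 kcal/mol. The 127 steps counted for this class have their median correction at -0.9 kcal/mol, and four in five of the corrections lie between -1.3 kcal/mol and -0.5 kcal/mol; this step's own correction lies at the upper end of that range. Knowing the class sharpens the estimate: take 0.9 kcal/mol off the electronic reaction energy of a further step to reach the one with zero-point energy, margin 0.4 kcal/mol, as far as that range reaches from the median; the margins told here describe the correction's spread, not the reaction energy's accuracy. Here the rule by the count of molecules leaves -12.6 kcal/mol as it stands, and the calculation gives -13.1 kcal/mol: a gap of 0.5 kcal/mol, inside that rule's margin of 1.8 kcal/mol. The class's rule yields -12.6 kcal/mol less 0.9 kcal/mol, that is -13.5 kcal/mol, and leaves 0.4 kcal/mol to the computed -13.1 kcal/mol: inside the class's margin of 0.4 kcal/mol; of the two the class's rule lands nearer.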